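In `[CH:8]#[N+:9][CH2-:5].COc1cccc([C:2]#[CH:6])c1>>COc1cccc([C:2]2=[CH:6][CH:8]=[N:9][CH2:5]2)c1` two bonds have to be made, C8-C6 and C5-C2, and no bond has to be broken outright, while the triple bond C6-C2 has to give up one of its three bonding pairs. As drawn, from left to right, this step is a 1,3-dipolar cycloaddition of a nitrile ylide to an alkyne. The nitrile ylide is a chain of three heavy atoms, C8, N9 and C5. C8 carries one hydrogen and is triple-bonded to N9. N9 carries the formal positive charge and no hydrogen. C5 is a methylene end with the formal negative charge, joined to N9 by a single bond. In the alkyne, C6 is the terminal carbon and carries one hydrogen, and C2 carries the aryl ring, a benzene ring with a methoxy group meta to the alkyne. The aryl ring and its methoxy group are drawn alike on both sides of the reaction. The ends of the two molecules pair up as the labels show: the hydrogen-bearing ylide carbon C8 joins the hydrogen-bearing alkyne carbon C6, and the methylene end C5 joins the aryl-bearing carbon C2. C6-C2 drops to a double bond, and the triple bond between C8 and N9 is drawn as a double bond in the product. New in the product is a five-membered ring of C2, C6, C8, N9 and C5, and no atom of it carries a formal charge. C2 now bears the aryl ring, C5 and its double bond to C6, while C5 is a ring methylene between N9 and C2. Barriers from the separated molecules, in electronic energy, in the gas phase, on geometries optimised at B3LYP-D3(BJ)/def2-SVP. 9.1 kcal/mol at M06-2X/def2-TZVP, 8.8 kcal/mol at ωB97M-V/def2-TZVP: this step's barrier moves by -0.3 kcal/mol between the two. For that change the class's median is -0.3 kcal/mol over 50 steps computed alike; eight of ten lie between -0.8 kcal/mol and +0.2 kcal/mol; this step lies inside that span. A small median move, -0.3 kcal/mol: what counts on a next step of this class computed alike is the allowance, 0.5 kcal/mol around the barrier at M06-2X/def2-TZVP with the median added: it held in eight of ten or more of these steps. For this step the sum is 8.8 kcal/mol and the barrier at ωB97M-V/def2-TZVP 8.8 kcal/mol: 0.0 kcal/mol apart, within the allowance; with nothing added the two barriers lie 0.3 kcal/mol apart; this step is one of the 50 steps counted.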